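`c1ccc([N+:2](=[CH2:6])[O-:7])cc1.CO[C:1]#[CH:9]`

The bonds that have to form are C6-C9 and O7-C1, and the reaction that calls for them is `c1ccc([N+:2](=[CH2:6])[O-:7])cc1.CO[C:1]#[CH:9]>>CO[C:1]1=[CH:9][CH2:6][N:2](c2ccccc2)[O:7]1`. The step drawn here, read from left to right, is a 1,3-dipolar cycloaddition of a nitrone to an alkyne.

The nitrone is the molecule on the left of the plus sign. N2 carries a phenyl ring, a double bond to the methylene end C6 and a single bond to O7. N2 bears the formal positive charge and O7 the formal negative one. C6 has two hydrogens and no other substituent. The alkyne is methoxyacetylene. C1 carries the methoxy group, C9 carries one hydrogen, and a triple bond joins the two carbons.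

Each end of the alkyne meets a different end of the nitrone. The hydrogen-bearing carbon C9 bonds to the carbon end C6, and the methoxy-bearing carbon C1 bonds to the oxygen end O7. Drawn as a single step, this cuts no bond outright and sends no atom away. C6-N2 drops to a single bond. C9-C1 drops to a double bond. N2-O7 is drawn as a single bond on both sides of the arrow.

The product has a new five-membered ring made of C1, C9, C6, N2 and O7. C6 is now a ring methylene between C9 and N2, and N2 keeps its phenyl ring. The formal charges are gone. C1 now holds the methoxy group and O7, and its double bond runs to C9, which keeps its hydrogen.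

Gas phase, electronic energies, barriers from the separated molecules; the geometries come from B3LYP-D3(BJ)/def2-SVP. This step's barrier reads 8.8 kcal/mol at M06-2X/def2-TZVP and 8.0 kcal/mol at ωB97M-V/def2-TZVP, a move by -0.8 kcal/mol. That move has a median of -1.2 kcal/mol in its class (194 steps computed alike) and runs from -1.9 kcal/mol to -0.8 kcal/mol in eight of ten: this step lies at the upper edge of that span. Add the class's median to a barrier at M06-2X/def2-TZVP: in eight of ten or more of these steps the sum lay within 0.7 kcal/mol of the barrier at ωB97M-V/def2-TZVP; on a next step of the class allow for as much. Held against this step: the sum, 7.6 kcal/mol, lies 0.4 kcal/mol from the barrier at ωB97M-V/def2-TZVP, 8.0 kcal/mol: inside the allowance.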